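Can you walk me through which bonds are made and broken in `[CH2:1]=[N+:4]=[N-:7].CS(=O)(=O)/[CH:5]=[CH:9]/C>>CS(=O)(=O)[C@@H:5]1[CH2:1][N:4]=[N:7][C@H:9]1C`, and what sits on each reacting atom?

Two bonds have to be made, C1-C5 and N7-C9, and neither is present on the left side. The step drawn here, read from left to right, is a 1,3-dipolar cycloaddition of a diazo compound to an alkene. On the left stand two molecules. One is diazomethane, a chain of three atoms: the methylene carbon C1, the central nitrogen N4 with a formal positive charge, and the terminal nitrogen N7 with a formal negative charge. The other is an alkene with its double bond between C5 and C9. C5 carries a methylsulfonyl group and one hydrogen, C9 carries a methyl group and one hydrogen, and the two groups stand trans across the double bond. On the right stands one neutral molecule, a pyrazoline: a five-membered ring in which C5 is bonded to C1, C1 to N4, N4 to N7 by a double bond, N7 to C9, and C9 back to C5. No bond breaks outright as drawn. C1-N4 drops to a single bond, and C5-C9 drops to a single bond. The formal charges are gone. C5 and C9 are now stereocentres, with the methylsulfonyl and methyl groups trans on the ring.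

A reaction energy is the difference between the separate, relaxed molecules of the two sides; the geometries come from B3LYP-D3(BJ)/def2-SVP and stay the same at both levels; the energies are electronic, in the gas phase. For this step the calculation gives a reaction energy of -29.9 kcal/mol at B3LYP/def2-SVP and of -37.2 kcal/mol at B3LYP-D3(BJ)/def2-SVP: a shift of -7.3 kcal/mol. For this class (719 counted steps), shifts run from -9.7 kcal/mol to -6.3 kcal/mol in eight cases of ten, with a median of -7.8 kcal/mol; among those counted, this step lies inside that span. For a further step of this class, take 7.8 kcal/mol off its reaction energy at B3LYP/def2-SVP to estimate the one at B3LYP-D3(BJ)/def2-SVP, allowing 1.9 kcal/mol, that span's farthest reach from its median; the margin is on the shift between the two levels alone, not on how accurate either level is. On this step: -29.9 kcal/mol less 7.8 kcal/mol gives -37.7 kcal/mol; the calculation at B3LYP-D3(BJ)/def2-SVP has -37.2 kcal/mol; the difference, 0.5 kcal/mol, is inside the margin.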